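What changes, bond by bond, in each of the two reactions below, and how do the two compare from start to finish? The first reaction is `[H]/N=[C:12](/N)[CH2:1][N:10]=[C:4]=O>>[H]/N=[C:12](/N)[N:10]1[C:4](=O)[CH2:1]1`, and the second reaction is `CC(C[CH:11](C)C)[C:9](O)=[O:8]>>CC1C[C:11](C)(C)[C:9]1(O)[OH:8]`.

Take the first reaction. One molecule goes in, a short chain with a functional group at each end. At one end stands an amidine group: the carbon C12 carries an imine nitrogen with its hydrogen and an amino nitrogen with its two hydrogens. At the other end stands an isocyanate group, in which N10 is doubly bonded to C4 and C4 is doubly bonded to oxygen. Between the two ends lies the methylene carbon C1, bonded to C12 on one side and to N10 on the other.

Four bonds change in the step. C1-C12 breaks, which takes the amidine group off the methylene carbon. C12-N10 forms, which puts the same group on the nitrogen of the former isocyanate. C1-C4 forms, joining the methylene carbon to the carbon of the isocyanate. N10-C4 drops to a single bond, and the double bond from C4 to oxygen stands in the drawing of the product too.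

What stands at the end is a ring that was absent at the start. N10, C4 and C1 close a three-membered ring, in which C4 is the carbonyl carbon, C1 the methylene and N10 the nitrogen. N10 now bears the amidine group, whose carbon C12 keeps both of its nitrogens. The open chain has become a three-membered lactam with the amidine group on its nitrogen. The two hydrogens on C1 and the three on the nitrogens of the amidine group stand on both sides of the arrow, each on its own atom, and all four changing bonds run among C1, C4, N10 and C12. In the transition state these reacting atoms form a ring of four atoms.

The level is ωB97M-V/def2-TZVP on geometries from B3LYP-D3(BJ)/def2-SVP in the gas phase throughout; each barrier is counted from the minimum at the reactant end of the path. A frequency calculation at B3LYP-D3(BJ)/def2-SVP gives the zero-point and thermal terms; the temperature is 298.15 K. The first reaction's barrier in kcal/mol: electronic energy 96.3; with zero-point energy 93.4; enthalpy 93.0; free energy (harmonic, 1 atm) 94.9; free energy (low modes after Grimme, 1 M) 94.3.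

The second reaction also starts from one molecule, a branched carboxylic acid. Its chain runs from the carboxyl carbon C9 through a carbon that bears a methyl group, then through a methylene, to C11, which bears two methyl groups and the hydrogen H11. On C9 stand a hydroxyl group and the doubly bonded oxygen O8.

Four bonds change here as well. C11-H11 breaks, which takes the hydrogen off the branched end of the chain. O8-H11 forms, which places the same hydrogen on the carbonyl oxygen. C11-C9 forms, joining the two ends of the chain. C9-O8 drops to a single bond, and O8 ends up in a hydroxyl group.

The product holds a four-membered ring made of C9, C11, the methylene carbon and the carbon with the methyl group. C9 carries two hydroxyl groups at the end, the old one and the new one on O8, and the carbonyl of the acid is gone. C11 now has four carbon neighbours: its two methyl groups, the ring methylene and C9. The bonds that change run among C9, C11, H11 and O8, and in the transition state these reacting atoms form a ring of four atoms. Every other group, the methyl groups and the old hydroxyl group included, comes through the arrow unchanged.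

For the second reaction, in kcal/mol: 91.4 in electronic energy, 86.7 with zero-point energy, 86.4 as an enthalpy, 87.9 as a free energy (harmonic, 1 atm), 87.3 as a free energy (low modes after Grimme, 1 M).

Side by side, one or more of the bonds that form or break in the second reaction end at a hydrogen atom, in the first reaction none does; both start from one molecule and end as one; the two are paired because their electronic barriers lie within 5.0 kcal/mol, their heavy atoms within three, they share no molecule and are not of one class.

Both drawings take an open chain and end with a ring. The ring of the first reaction holds three atoms, one of them nitrogen; the ring of the second reaction holds four atoms, all of them carbon. Each reaction closes its ring with one new bond between two carbons. The ring-closing bond of the isocyanate is C1-C4. The ring-closing bond of the acid is C11-C9. Each reaction also turns one double bond of its reactant into a single bond. The isocyanate does this at N10-C4. The acid does this at C9-O8. The travelling unit sets the two drawings apart: in the isocyanate a whole amidine group goes from one atom to its neighbour, and in the acid a lone hydrogen goes from a carbon to an oxygen. The atoms in the two molecules are of different sorts too. The isocyanate is built of three nitrogens, three carbons and one oxygen, leaving its hydrogens aside. The acid is built of seven carbons and two oxygens.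

A move of the standard state from 1 atm to 1 M changes neither free-energy barrier: one species goes in and one saddle point comes out in each reaction. Apart from the standard state, the last step moves the first reaction's barrier by about -0.7 and the second's by about -0.6 kcal/mol: the low modes' treatment after Grimme.

The first reaction's barrier is the higher in both: by 4.9 kcal/mol in electronic energy and by 7.0 kcal/mol in free energy (low modes after Grimme, 1 M), a gap wider by 2.1 kcal/mol. Zero-point energy changes the first reaction's barrier less the second's by +1.8, the step to enthalpy by -0.1, the step to free energy by +0.4 and the last step by 0.0 kcal/mol: +2.1 kcal/mol in all, from +4.9 kcal/mol in electronic energy to +7.0 kcal/mol in free energy (low modes after Grimme, 1 M); a plus raises the first reaction's barrier against the second's. The largest of the four parts is that of zero-point energy; in 74 of every 100 pairs of this kind (a hydrogen at the changing bonds in one reaction alone; both from one molecule to one) drawn as this one is, computed alike, in which one step leads at all, the same step leads. Adding zero-point energy moves the second reaction's barrier by -4.7 and the first reaction's by -2.9 kcal/mol: the second reaction's step is the lower by 1.8 kcal/mol.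

The bond C11-H11 sits at the branched end of the second reaction's chain, on the carbon that bears two methyl groups. In the calculation, above 2,500 cm-1 the first reaction has five modes in the reactant and five at the saddle point, the second fourteen and thirteen; in both the first count equals the number of bonds to hydrogen atoms; in the second reaction one bond to hydrogen breaks, C11-H11, and one such mode is missing at the saddle point; in the first reaction none breaks and none is missing. Taking the bonds to hydrogen and then everything else, of the two zero-point steps the modes above 2,500 cm-1 give +0.4 in the first reaction and -4.5 kcal/mol in the second, 4.9 kcal/mol apart, the lower in the second reaction; all other modes together give -3.3 in the first and -0.2 kcal/mol in the second. The first reaction's isocyanate passes its amidine group from carbon to nitrogen, the second reaction's acid passes a hydrogen from carbon to oxygen, and in this pair, as in 79 of 100 of its kind, the lower zero-point step is that of the reaction with a hydrogen among the atoms whose bonds form or break; here every pair of the kind is counted, whichever step leads, and only the two zero-point steps are compared. The modes above 2,500 cm-1 are the stretches of the bonds to hydrogen; in the second reaction the hydrogen whose bond breaks has no such stretch at the saddle point, and that stretch's zero-point energy comes off the barrier; all other modes together take back 3.1 kcal/mol of the 4.9 kcal/mol that the modes above 2,500 cm-1 put between the two zero-point steps.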